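`[C@@H]1([C:10](=[C:7](Nc2n1ncc2)C)[C:1](=[O:2])[N:3]1[C@@H:8](CC[CH2:9]1)[c:4]1[n:6]nc[nH:5]1)c1cc(Cl)c(cc1)Cl`

Start with the rings. A six-membered ring holding the alkene C7-C10 is fused to a pyrazole along a shared carbon-nitrogen edge, with a methyl group on C7 and a dichlorophenyl group on its saturated carbon. From C10, the carbonyl C1-O2 reaches N3 of a pyrrolidine, and C8 of that pyrrolidine carries a triazole through C4. `[C@@H]1([C:10](=[C:7](Nc2n1ncc2)C)[C:1](=[O:2])[N:3]1[C@@H:8](CC[CH2:9]1)[c:4]1[n:6]nc[nH:5]1)c1cc(Cl)c(cc1)Cl` What moves here? The motion is a turn around the bond from carbon to nitrogen of a tertiary amide. Keep your eye on C1-N3, the link between the carbonyl and the pyrrolidine. The neural network potential OrbMol v2 provided the coordinates and energies.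

A forecaster studied this drawing and the motion alone. The forecaster noted that the ring nitrogen of the enamine-like alkene pushed electron density through C7 and C10 into the carbonyl, which left the carbonyl less demand on the lone pair of N3 and gave the amide bond less double-bond character than in a simple amide. The crowded, fully substituted alkene and the branched C8 seemed to add strain at the start, which also pointed to a lower barrier. Then came a special feature: with C8 on the oxygen side, the triazole could aim H5 at O2, and rotation had to break that contact, which added to the climb. At the end, the forecaster reasoned, C8 and its triazole were pressed toward the alkene and the dichlorophenyl-bearing ring while only plain C9 faced O2, and weak contacts gave little in return, so the end had to lie higher. At the saddle, N3 was thought to pyramidalize and its lone pair to leave conjugation, which stretched the axis.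

Where do the ring carbons go? At the outset C8 stands on the side of O2, and at the finish C9 does. At the outset the torsion angle O2-C1-N3-C9 is about 160°, at the top 59°, at the finish about -5°. At the top C8 and C9 straddle the carbonyl plane and lean toward O2. What happens at the axis? At the outset C1-N3 is 1.35 Å, at the top 1.44 Å, at the finish 1.36 Å. The total of the bond angles around N3 goes from 358° at the outset to about 330° at the top and to 359° at the finish. The forecast of 1.44 Å for the axis at the saddle point met the computed value. The potential was trained to match ωB97M-V/def2-TZVPD. And the triazole? At the outset the contact H5···O2 is 2.1 Å, at the top 5.3 Å, at the finish 6.0 Å. A turn about C8-C4 comes with the motion: the torsion angle N3-C8-C4-N6 moves from about -110° at the outset to -39° at the top and to about -25° at the finish. A turn about C10-C1 comes with the motion: at the outset the tilt about C10-C1, counted from flat, is about 45°, at the top about 5°, at the finish about 60°. Energies are gas-phase electronic energy, measured from the first minimum, unless said otherwise. The path demands a climb of 17.6 kcal/mol in electronic energy to the saddle point and a free energy barrier of 18.0 kcal/mol at 298 K (low modes treated after Grimme). The path started from a single starting conformer. How did the forecast of the climb fare? For the barrier in electronic energy the guess was 16.0 kcal/mol, 1.6 kcal/mol too low. Where does the finish sit? Counted from the start, the final form is 6.2 kcal/mol higher in electronic energy. In free energy at 298 K the end lies at 6.3 kcal/mol against the start. The guess for the end minus the start in electronic energy, 4.0 kcal/mol, ended up 2.2 kcal/mol too low. From there the molecule faces a return barrier of 11.4 kcal/mol in electronic energy. Just one of the two paths over the top was computed.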